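The bonds to make and break are plain in `C(C)c1[c:9]([O-:3])c(c(OC)c(F)c1)C(NC[C@H]1N(CC)CCC1)=O.C[CH2:8][Br:4]>>C1C[C@H](N(C1)CC)CNC(=O)c1c(c(F)cc(CC)[c:9]1[O:3][CH2:8]C)OC.[Br-:4]`: O3-C8 has to form and C8-Br4 has to break. The change drawn is a halide displacement at carbon by an aryloxide.

Now look at what sits around those atoms. O3 carries the formal negative charge and is attached to ring carbon C9. The two ring neighbours of C9 hold the ethyl group and the amide group. The ring also bears a fluorine and a methoxy group, and the amide side chain ends in a five-membered ring with an ethyl group on its nitrogen. C8 is a methylene carbon with a methyl group and the bromine on it. In the product O3 is bonded to both C9 and C8, and the bromine has left as bromide.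

That leaves the questions a chemist wants answered. How far apart are O3 and C8 at the transition state, and how stretched is C8-Br4? Does the oxygen come in opposite the bromine, with O3, C8 and Br4 close to a line? Which partner hands over charge? How large is the barrier?

As yardsticks, the computation gives C8-Br4 at 1.97 Å at the path's reactant end and O3-C8 measuring 1.45 Å at the path's product end. The saddle point shows lengths of 2.03 Å for O3-C8 and 2.47 Å for C8-Br4 at the saddle, along with O3-C8-Br4 at 168° at the saddle.

For the bonding in that structure, GFN2-xTB gave the Wiberg bond orders and the charges. Around the reacting atoms, the optimised structure shows a bond order of 0.32 for O3-C8 at the saddle, a bond order of 0.51 for C8-Br4 and a bond order of 1.26 for C9-O3. On the question of charge, the substrate has given up charge at the saddle point, and the bromoethane has taken up charge at the saddle point.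

On to the height of the step: gas-phase electronic energy is meant, counted from the complex of the two partners, except where stated. The source of coordinates and energies is a neural network potential named OrbMol v2. The calculation gives this step a 19.0 kcal/mol barrier. The path was traced from a single initial conformer. The potential approximates ωB97M-V with def2-TZVPD.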